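How high is the barrier for closing this open chain into a ring, and how far does that figure differ from one calculation to the next?

Let us start with the drawing, which is all we need for the moment: `O=[N+]([O-])c1ccc([C:1](=[O:4])[N-:9][N+:3]#[C:2]c2ccccc2)cc1>>O=[N+]([O-])c1ccc(-[c:1]2[o:4][c:2](-c3ccccc3)[n:3][n:9]2)cc1`.

Look at what sits on each reacting atom. C1 is a carbonyl carbon. It carries O4 through a double bond, a benzene ring with a nitro group at the opposite ring position, and N9. N9 bears a formal negative charge and links C1 to N3. N3 bears a formal positive charge and is joined to C2 by a triple bond. C2 carries a plain phenyl group. So the reactant is an open chain, running O4, C1, N9, N3, C2, with an aromatic ring on C1 and another on C2.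

The two ends of that chain are O4 and C2. They have no bond between them on the left, and they are bonded on the right. Follow the product ring round: O4 to C2, C2 to N3, N3 to N9, N9 to C1, and C1 to O4. The product is a five-membered ring holding one oxygen, two nitrogens and two carbons, with the nitrophenyl group on one carbon and the phenyl group on the other. Its ring nitrogens carry no formal charge. Both sides hold the same atoms, so this is one molecule closing on itself. One bond forms and none breaks; the others change their order.

So how high is the barrier to this closure?

Energies are electronic, at B3LYP-D3(BJ)/def2-SVP; the barrier is counted from the minimum at the reactant end of the path; each number in a solvent rests on single points at the gas-phase geometries and is set against the gas phase; 0.5 kcal/mol or less counts as about the same.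

For this ring closure the calculation finds a barrier of 6.8 kcal/mol in the gas phase.

Acetonitrile raises the barrier by 1.7 kcal/mol in the conductor-like model and raises it by 1.8 kcal/mol in SMD.

Toluene raises the barrier by 0.9 kcal/mol in the conductor-like model and raises it by 1.5 kcal/mol in SMD.

Of the two solvents in the conductor-like model, acetonitrile gives the higher barrier, by 0.8 kcal/mol.

By charge is meant the IAO charge.

The labelled atoms are the carbonyl carbon C1, the carbonyl oxygen O4, the negatively drawn nitrogen N9, the positively drawn nitrogen N3 and the phenyl-bearing carbon C2: C2-O4 forms, N9-C1 rises to a double bond, C1-O4 drops to a single bond, and C2-N3 is drawn triple on the left and double on the right.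

The labelled atoms bear about as much charge, whatever its sign, at the transition state as at the reactant end of the path.

Take 100 steps computed alike whose labelled atoms bear about as much charge, signs aside, at the transition state: acetonitrile in the conductor-like model lowers the barrier in 46 of them, leaves it about the same in 36 and raises it in 18; this step is among the 18 with the higher barrier; in SMD acetonitrile raises this step's barrier.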